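`c12ccccc2c([C@@H]([C:8](=O)[O-:6])N2C(C=C(C2=O)c2ccccc2)=O)c[nH]1.C[CH2:7][Br:1]`

The bonds to account for are O6-C7 and C7-Br1, in `c12ccccc2c([C@@H]([C:8](=O)[O-:6])N2C(C=C(C2=O)c2ccccc2)=O)c[nH]1.C[CH2:7][Br:1]>>c1ccc(C2C(=O)N([C@H]([C:8](=O)[O:6][CH2:7]C)c3c4ccccc4[nH]c3)C(=O)C=2)cc1.[Br-:1]`. O6-C7 forms and C7-Br1 breaks. The drawing shows a displacement of halide from an alkyl halide by a carboxylate. In the substrate, O6 sits on C8 and bears the formal negative charge; in the bromoethane, C7 bears Br1 and a methyl group. In the products, O6 is bonded to both C8 and C7, and bromide carries the negative charge.

One saddle point can carry several barrier numbers, each of them correct, so a sceptic asks what has to be known before accepting any one of them. How high is the saddle point? In which kind of energy? Counted from where? The convention comes before any number: barriers start from the isolated molecules, in gas-phase electronic energy, except where stated. Both energies and geometries come from a neural network potential named OrbMol v2.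

With that settled, how high is it? The computation finds a 7.7 kcal/mol barrier, in electronic energy, above the isolated molecules. The path was followed from a single initial conformer.

Is bare electronic energy the kind to quote? The next kind on hand is free energy, and its low modes need a word. In the treatment after Grimme, each vibration has an entropy between that of a harmonic oscillator and that of a free rotor, closer to the rotor the softer the vibration, while zero-point energy and enthalpy stay harmonic. The barrier counted from the separated molecules goes up by 13.8 kcal/mol as free energy (1 atm, 298 K, low modes treated after Grimme) takes the place of electronic energy. The saddle point then stands at a 21.5 kcal/mol barrier, in free energy, above the separated molecules.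

What remains to ask is the zero. Must the count begin with the two molecules apart, or can it begin with the two partners held together? Counting from the two partners' complex instead of the isolated molecules adds 10.6 kcal/mol to the electronic barrier. The number on that footing is an 18.3 kcal/mol barrier, in electronic energy, above the two partners' complex. Free energy on the same footing comes to a 19.8 kcal/mol barrier, in free energy, above the partners' complex. The potential was trained to match ωB97M-V in def2-TZVPD.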